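Let us stand at the board and start where the forecaster started. It has the drawn structures, the bonds that change, the level, the medium and the question, and it has no number of the calculation. The reaction as drawn is `CS(=O)(=O)[C:2]([CH:7]=[CH2:5])=[CH2:6].c1coc([CH:9]=[O:3])n1>>CS(=O)(=O)[C:2]1=[CH:7][CH2:5][O:3][C@H:9](c2ncco2)[CH2:6]1`.

As drawn, from left to right, this step is a hetero-Diels-Alder reaction of a diene with a heterodienophile.

To fix the cast, partner A is `[CH2:5]=[CH:7][C:2](=[CH2:6])S(C)(=O)=O`, which bears C2, C5, C6 and C7, and partner B is `[O:3]=[CH:9]c1ncco1`, which bears O3 and C9.

Let us read the drawing slowly. In partner A, C2 carries the sulfonyl group, holds C6 by a double bond and is joined to C7, and C7 holds C5 by a second double bond. In partner B, an oxazole ring sits on C9, the carbonyl carbon, and O3 is the carbonyl oxygen. Two bonds form, C6-C9 and C5-O3. In the product, C2-C7 rises to a double bond, and C6-C2, C7-C5 and C9-O3 each drop to a single bond. The new ring holds C2, C7, C5, O3, C9 and C6, which makes six atoms.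

Now we follow the forecaster's thinking on the barrier. The forecaster reasoned that the sulfonyl group would drain the diene. It reasoned that the oxazole ring and the carbonyl oxygen would make C9 electrophilic as well. To the forecaster, both partners would be electron poor, and neither a normal nor an inverse donor-acceptor pairing would be well matched. The forecaster judged that such a pair would gain limited orbital stabilization at the transition state. It concluded that an uncatalysed, mismatched pair would pay for this in its barrier.

On the forming bonds, the forecaster expected a clear difference in length. The forecaster reasoned that C6-C9 should be the shorter contact since C6 would be the terminus of the vinyl sulfone fragment and C9 would be the most polarized site. It expected C5-O3 to be considerably longer because the oxygen lone pair would only be starting to engage the remote terminal carbon. The forecaster pictured one bond moderately advanced and the other still long. It concluded that the transition state would be central.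

Now we turn to the calculation. Unless the sentence names something else, read every energy as electronic energy at PBE0-D3(BJ)/def2-TZVP on geometries from B3LYP-D3(BJ)/def2-SVP in the gas phase and every barrier as measured from the separated molecules. Over the whole step, we have a reaction energy of -35.0 kcal/mol between the separate, relaxed molecules of the two sides, in electronic energy at PBE0-D3(BJ)/def2-TZVP//B3LYP-D3(BJ)/def2-SVP in the gas phase. For the climb, our first figure is a barrier that comes to 14.3 kcal/mol above the separated molecules, in electronic energy at B3LYP-D3(BJ)/def2-SVP in the gas phase. Our working figure is a barrier that comes to 17.2 kcal/mol above the separated molecules, in electronic energy at PBE0-D3(BJ)/def2-TZVP//B3LYP-D3(BJ)/def2-SVP in the gas phase. The blind forecast of 28.0 kcal/mol for the barrier in electronic energy above the separated molecules at PBE0-D3(BJ)/def2-TZVP//B3LYP-D3(BJ)/def2-SVP in the gas phase turned out 10.8 kcal/mol too high.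

What does the climb ask of each partner? Partner A shows an electronic distortion energy of partner A of 26.9 kcal/mol at B3LYP-D3(BJ)/def2-SVP in the gas phase. Partner B shows an electronic distortion energy of partner B of 11.5 kcal/mol at B3LYP-D3(BJ)/def2-SVP in the gas phase. Against these stands an electronic interaction energy of -24.0 kcal/mol between the two distorted partners at the transition state at B3LYP-D3(BJ)/def2-SVP in the gas phase.

Next we look along the path itself. The path has a single stage. The transition state is endo, and its reacting atoms form a ring of six atoms. For the carbon-carbon bond, the path offers a C6-C9 distance of 1.54 Å at the product end of the path and a C6-C9 distance of 2.13 Å at the transition state. The forecast of 2.10 Å for C6-C9 turned out 0.03 Å too short, which counts as a hit. For the carbon-oxygen bond, it offers a C5-O3 distance of 1.41 Å at the product end of the path and a C5-O3 distance of 1.93 Å at the transition state. The forecast of 2.40 Å for C5-O3 turned out 0.47 Å too long.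

Lengths alone leave us wanting the electrons, so we put up one more convention: charges are IAO charges and bond orders are Wiberg bond orders in the IAO basis, at B3LYP-D3(BJ)/def2-SVP. Across the two partners, partner A has given up 0.16 e of charge at the transition state, and partner B has taken up 0.16 e of charge at the transition state. At the ends of the new bonds, C5 goes from -0.25 e on C5 at the reactant end of the path to -0.11 e on C5 at the transition state, and C9 goes from 0.23 e on C9 at the reactant end of the path to 0.14 e on C9 at the transition state.

Then we write the bond orders on the board. The new bonds stand at C6-C9 with a bond order of 0.41 and C5-O3 with a bond order of 0.43. In the carbon frame we find C2-C7 with a bond order of 1.42, C6-C2 with a bond order of 1.41 and C7-C5 with a bond order of 1.40. The carbonyl shows C9-O3 with a bond order of 1.41.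

How far along the path does this structure stand? The two forming bonds have made 43% of their change in bond order on average, and at the transition state, C5-O3 and C6-C9 are about equally far along. The blind forecast that the transition state would be central holds: the transition state is central.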